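Which bonds change when this amide reacts on its own, and how am I to read the barrier of the step?

Let us take it from the drawing, with the groups at the reacting atoms in view: `CN[C:7](C(C)[CH3:5])=[O:3]>>CN[C@@:7]1([OH:3])[C@H](C)[CH2:5]1`. In this step a carbon-carbon bond forms, a hydrogen-oxygen bond forms, a carbon-hydrogen bond breaks and a carbon-oxygen double bond becomes a single bond; the steps of its class, steps that start from one molecule, taken from two public data sets and computed anew, all share this pattern of bonds between the same elements. Of a structure only the changing bonds, and which of them have an atom in common, decide on membership; 10 non-hydrogen atoms is the largest member's size.

The reactant, `CN[C:7](=[O:3])C(C)[CH3:5]`, is a secondary amide. Its carbonyl carbon C7 bears the double-bonded oxygen O3, a nitrogen that carries a methyl group and one hydrogen, and a branching carbon. That branching carbon holds one hydrogen and two methyl groups. One of these methyl groups is C5, with H5 among its three hydrogens. C5 stands two bonds from C7 in the reactant, with the branching carbon between them, and O3 bears no hydrogen as drawn.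

In this step C5-H5 breaks and O3-H5 forms. C7-C5 forms as well, and C7-O3 drops to a single bond. At the saddle point the reacting atoms C7, O3, H5 and C5 form a ring of four atoms.

The product, `CN[C@:7]1([OH:3])[CH2:5][C@H]1C`, has a new ring of three carbons, closed by C7-C5. In it C7 bears a hydroxyl group made of O3 and the former H5 beside its nitrogen, and C5 is a methylene carbon. The product is drawn with a defined configuration at C7 and at the ring carbon that bears the methyl group.

One level throughout, B3LYP-D3(BJ)/def2-SVP, geometries and harmonic frequencies included; 298.15 K, an ideal gas at 1 atm; in this class one molecule passes through the saddle point; each barrier is taken from the minimum at the reactant end of the path. A free energy of activation holds more than the electronic barrier: the changes in zero-point energy and thermal enthalpy, and the entropy change times minus the temperature. In free energy the barrier of this step reads 78.9 kcal/mol, in electronic energy 80.2 kcal/mol: they differ by the correction, -1.3 kcal/mol. 96 steps counted for the class: a median correction of -2.3 kcal/mol, four in five between -3.3 kcal/mol and -1.1 kcal/mol; this step's correction lies inside that range. With 2.3 kcal/mol taken off, the electronic barrier met the barrier in free energy within 1.2 kcal/mol in at least four of five counted steps; the same serves for a further step of the class. For this step the median correction gives 77.9 kcal/mol, the computed barrier 78.9 kcal/mol: a gap of 1.0 kcal/mol, inside the margin.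

How often such an estimate holds was counted on some computed cases of the class; for further cases it may hold less often.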